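The structures come first: `CO[C:3](=[CH2:2])[CH-:1][N+:9]#[C:6]c1cccc(Cl)c1>>CO[C:3]1=[CH:1][N:9]=[C:6](c2cccc(Cl)c2)[CH2:2]1`. A methoxy group sits on C3, which is also joined to C1 and, by the drawn double bond, to the methylene end C2. C1 bears one hydrogen and the negative formal charge, and its neighbour N9 bears the positive one. N9 is drawn with a triple bond to C6, and C6 carries the chlorophenyl ring, with the chlorine in the meta position.

Reading across the arrow, C6-C2 forms. C1-C3 rises to a double bond, C3-C2 drops to a single bond, and C6-N9 is drawn double on the right. The product contains a five-membered ring.

The step drawn here, read from left to right, is a 1,5-electrocyclisation of a C-vinyl nitrile ylide.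

What has to be known now? How high is the climb to the saddle point, and what exactly does a quoted barrier count? Is there one height to ask for, or does the answer depend on the kind of energy and on the point where the count begins?

Before any height is quoted, the terms of the count need fixing: energies are given in electronic energy at ωB97M-V/def2-TZVP//B3LYP-D3(BJ)/def2-SVP in the gas phase and a barrier is counted from the reactant at its lowest located minimum, unless something else is named. On those terms, the calculation finds an 11.2 kcal/mol barrier above the reactant at its lowest located minimum, in electronic energy at ωB97M-V/def2-TZVP//B3LYP-D3(BJ)/def2-SVP in the gas phase.

Is the bare electronic energy enough? Vibrations have to enter somewhere, and zero-point energy is where they enter. With it, the step shows a 10.9 kcal/mol barrier above the reactant at its lowest located minimum, in electronic energy with zero-point energy at ωB97M-V/def2-TZVP//B3LYP-D3(BJ)/def2-SVP in the gas phase. The same question can be put to the geometry level: at B3LYP-D3(BJ)/def2-SVP in the gas phase, electronic energy with zero-point energy in place of electronic energy moves the barrier, counted from the reactant at its lowest located minimum, by 0.3 kcal/mol: the two values count as about the same.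

The enthalpy of activation is the heat taken up at constant pressure in going from the reactant to the saddle point. For this step, the computed figure is a 10.3 kcal/mol barrier above the reactant at its lowest located minimum, in enthalpy at ωB97M-V/def2-TZVP//B3LYP-D3(BJ)/def2-SVP in the gas phase.

Now free energy, where a sceptic asks how the low modes are handled. The harmonic treatment yields a 12.6 kcal/mol barrier above the reactant at its lowest located minimum, in free energy (harmonic, 1 atm) at ωB97M-V/def2-TZVP//B3LYP-D3(BJ)/def2-SVP in the gas phase. Again the geometry level offers a check: at B3LYP-D3(BJ)/def2-SVP in the gas phase, free energy (harmonic, 1 atm) in place of electronic energy raises the barrier, counted from the reactant at its lowest located minimum, by 1.4 kcal/mol. With the low modes after Grimme, the step shows an 11.8 kcal/mol barrier above the reactant at its lowest located minimum, in free energy (low modes after Grimme, 1 atm) at ωB97M-V/def2-TZVP//B3LYP-D3(BJ)/def2-SVP in the gas phase.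

What does the standard state do? Under the second standard state, the harmonic treatment yields a 12.6 kcal/mol barrier above the reactant at its lowest located minimum, in free energy (harmonic, 1 M) at ωB97M-V/def2-TZVP//B3LYP-D3(BJ)/def2-SVP in the gas phase. The treatment after Grimme there yields an 11.8 kcal/mol barrier above the reactant at its lowest located minimum, in free energy (low modes after Grimme, 1 M) at ωB97M-V/def2-TZVP//B3LYP-D3(BJ)/def2-SVP in the gas phase.

From where is the count made? Every figure so far starts at the reactant at its lowest located minimum. The minimum at the reactant end of the path is a starting point of its own, and from it the calculation places an 11.2 kcal/mol barrier above the minimum at the reactant end of the path, in electronic energy at ωB97M-V/def2-TZVP//B3LYP-D3(BJ)/def2-SVP in the gas phase.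

Where does the step lead? The path has a -40.0 kcal/mol reaction energy between the minima at the two ends of the path, in electronic energy at B3LYP-D3(BJ)/def2-SVP in the gas phase. The path also has a -45.8 kcal/mol reaction energy between the minima at the two ends of the path, in electronic energy at ωB97M-V/def2-TZVP//B3LYP-D3(BJ)/def2-SVP in the gas phase.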